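On seeing `C/[C:5](=[N:8]\O)[C@H:2](N)[C:4]#N` beside `C/[C:5](=[CH:2]\N)[N:8](O)[C:4]#N`, the forecaster thought of a migration of the cyano group from the saturated carbon C2 to the oxime nitrogen N8. The drawn structures show what has to happen. C2-C4 breaks and N8-C4 forms. C2-C5 rises to a double bond, and C5-N8 drops to a single bond. No bond to hydrogen changes, and the reacting atoms C2, C5, N8 and C4 make up a ring of four atoms at the transition state.

The forecaster reasoned that the substituents would give the shift an ionic flavour. It reasoned that the amino group on C2 could lend its lone pair as the bond to the cyano carbon lengthened. The positive character was expected to spread through C5 toward N8 and the hydroxyl oxygen, while the cyano group was expected to leave with negative charge. The forecaster pictured an arrangement that would be partly charge-separated and would keep the migrating carbon at a distance from both termini. Both partial bonds should therefore be long, in the forecaster's view, and the cyano carbon should sit at roughly equal distance from C2 and N8. As to the energy, the forecaster argued that separating charge without a surrounding medium would be costly and that the bond to be broken would be strong. The forecaster thought that the two nitrogen lone pairs would nevertheless ease the climb relative to an unassisted shift of this type. With comparable progress expected along both coordinates, the forecaster judged that the saddle point would lie midway between the two ends.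

The geometry comes first. The migrating carbon starts with C2-C4 at 1.48 Å at the reactant end of the path. At the saddle point the optimised structure has C2-C4 at 1.90 Å at the transition state. On this breaking bond, the forecast of 2.15 Å for C2-C4 is 0.25 Å longer than the calculated value. The new bond to nitrogen is found as N8-C4 at 1.52 Å, to be set beside N8-C4 at 1.34 Å at the product end of the path. The blind forecast of 2.05 Å for N8-C4 at the transition state is 0.53 Å longer than the calculated value.

The energy is the next question, and a convention is needed for it: energies are given in electronic energy at B3LYP-D3(BJ)/def2-SVP in the gas phase, unless something else is named, and a barrier is counted from the minimum at the reactant end of the path. The calculation gives a barrier in electronic energy above the minimum at the reactant end of the path at B3LYP-D3(BJ)/def2-SVP in the gas phase that comes to 63.0 kcal/mol. For this climb, the blind forecast of 42.0 kcal/mol for the barrier in electronic energy above the minimum at the reactant end of the path at B3LYP-D3(BJ)/def2-SVP in the gas phase lies 21.0 kcal/mol under the calculated value. Across the whole step the computed profile shows a reaction energy in electronic energy between the minima at the two ends of the path at B3LYP-D3(BJ)/def2-SVP in the gas phase that comes to 15.1 kcal/mol, and the path runs in one stage.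

What remains is where along the path the saddle point lies. Throughout what follows, by bond order is meant the Wiberg bond order in the IAO basis, by charge the IAO charge. The analysis of the saddle point shows an N8-C4 bond order of 0.82 at the transition state and a C2-C4 bond order of 0.48. Expressed as progress, N8-C4 stands at 70% of its change in bond order, and C2-C4 stands at 52% of its change in bond order. For the pair, on average the two forming and breaking bonds stand at 61% of their change in bond order. Concerning the position of the transition state, the blind forecast that the transition state would be central does not hold: the saddle point is late.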